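Someone who sees only the drawn structures thinks first of the ring that has to close: `C[N-:1][N+:6]#[C:8]C(F)(F)F.Clc1cccc(C[C:5]#[CH:9])c1>>C[n:1]1[n:6][c:8](C(F)(F)F)[c:5](Cc2cccc(Cl)c2)[cH:9]1`. The step drawn here, read from left to right, is a 1,3-dipolar cycloaddition of a nitrile imine to an alkyne. Partner A is `C[N-:1][N+:6]#[C:8]C(F)(F)F`, which bears N1, N6 and C8, and partner B is `[CH:9]#[C:5]Cc1cccc(Cl)c1`, which bears C5 and C9. In partner A the chain runs from N1, which carries a methyl group and a formal negative charge, through N6, which carries a formal positive charge, to C8, which bears the trifluoromethyl group. In partner B a triple bond joins C5 to the terminal carbon C9, which keeps its hydrogen in the product. A methylene group links C5 to a benzene ring, and the chlorine stands meta to that methylene group. Two bonds form, C8-C5 and N1-C9, and the product ring holds five atoms: N1, N6, C8, C5 and C9. The drawn triple bonds C8-N6 and C5-C9 both end as bonds of that ring.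

The forecaster reasoned that this ring closure should release a great deal of energy. It reasoned that the transition state should therefore sit early, with both forming bonds still long. The forecaster thought the dipole highly reactive and expected a low barrier for that reason. The trifluoromethyl group was thought to drain electron density from C8. That drain should make C8 the electrophilic end of the dipole, while N1 should be the nucleophilic end. The forecaster judged the alkyne to be nearly neutral and weakly donating. Its carbon C5 was expected to be the more electron-rich of the two, probably mistakenly, since an alkyl group usually makes the terminal carbon, here C9, the richer one. The forecaster concluded that C8-C5 should be distinctly shorter than N1-C9 at the transition state, and that the closure onto C9 should lag.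

The height of the climb comes next. What follows is enthalpy at ωB97M-V/def2-TZVP on geometries from B3LYP-D3(BJ)/def2-SVP in the gas phase, with each barrier counted from the separated molecules, wherever nothing else is named. The calculation gives a barrier of 6.6 kcal/mol in enthalpy above the separated molecules at ωB97M-V/def2-TZVP//B3LYP-D3(BJ)/def2-SVP in the gas phase. The blind forecast of 12.5 kcal/mol for the barrier in enthalpy above the separated molecules at ωB97M-V/def2-TZVP//B3LYP-D3(BJ)/def2-SVP in the gas phase lies 5.9 kcal/mol over the calculated value. The overall step comes with a reaction energy of -114.3 kcal/mol in enthalpy between the separate, relaxed molecules of the two sides at ωB97M-V/def2-TZVP//B3LYP-D3(BJ)/def2-SVP in the gas phase.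

The saddle point can also be taken apart into its two molecules. Bending each into its saddle-point shape costs energy: the electronic distortion energy of partner A at B3LYP-D3(BJ)/def2-SVP in the gas phase, 11.0 kcal/mol, is larger than that of partner B, 5.3 kcal/mol. The two bent molecules then meet with an electronic interaction energy of -14.9 kcal/mol between the two distorted partners at the transition state at B3LYP-D3(BJ)/def2-SVP in the gas phase. The frontier orbitals offer a further view of the pair. Partner A has the HOMO of partner A at -7.0 eV at B3LYP-D3(BJ)/def2-SVP and the LUMO of partner A at -1.5 eV at B3LYP-D3(BJ)/def2-SVP. Partner B has the HOMO of partner B at -6.8 eV at B3LYP-D3(BJ)/def2-SVP and the LUMO of partner B at -0.6 eV at B3LYP-D3(BJ)/def2-SVP. The gap from the HOMO of partner A to the LUMO of partner B at B3LYP-D3(BJ)/def2-SVP, 6.4 eV, is larger than the gap from the HOMO of partner B to the LUMO of partner A at B3LYP-D3(BJ)/def2-SVP, 5.3 eV.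

The geometry of the saddle point follows, beginning with the carbon-carbon contact. The optimised structure has C8-C5 at 2.36 Å at the transition state, and the forecast of 2.20 Å for C8-C5 is 0.16 Å shorter than the calculated value. The other new contact is N1-C9 at 2.38 Å, and the forecast of 2.55 Å for N1-C9 is 0.17 Å longer than the calculated value. In the finished ring the same two bonds have C8-C5 at 1.42 Å at the product end of the path and N1-C9 at 1.36 Å.

The path itself comes next. The path has a single stage. Bond orders are Wiberg bond orders in the IAO basis and charges are IAO charges, at B3LYP-D3(BJ)/def2-SVP. The remaining question is how far the bonds have come at the saddle point. The bond order of C8-C5 at the transition state, 0.22, and that of N1-C9, 0.21, are about the same. The bonds already present in the two partners stand at a bond order of 1.52 for N6-N1 at the transition state, a bond order of 2.03 for C8-N6 and a bond order of 2.63 for C5-C9. C8-C5 has made 17% of its change in bond order, and N1-C9 has made 16% of its change in bond order. C8-C5 and N1-C9 are about equally far along at the transition state. The two bonds thus form more evenly than in the forecast, which had C8-C5 distinctly shorter and N1-C9 lagging. On average the two forming bonds stand at 17% of their change in bond order at the transition state. The blind forecast that the transition state would be early holds: the saddle point is early.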